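The bonds that have to be made and broken are read from the reaction as drawn: `FC(F)(F)[C:1]#[N+:5][S-:4].CS(=O)(=O)[C:6]#[N:7]>>CS(=O)(=O)[c:6]1[s:4][n:5][c:1](C(F)(F)F)[n:7]1`. As drawn, from left to right, this step is a 1,3-dipolar cycloaddition of a nitrile sulfide to a cyano group. Two bonds have to be made, C1-N7 and S4-C6, and no connection between two atoms is severed outright. The left side holds two separate molecules. One is the nitrile sulfide, an open chain in which C1 carries a trifluoromethyl group and is joined by a triple bond to N5. N5 bears a formal positive charge, and S4, the end of the chain, bears a formal negative charge. The other molecule is methylsulfonyl cyanide, in which C6 carries the methylsulfonyl group and is joined by a triple bond to N7, the end of the cyano group. The right side holds one neutral molecule, a thiadiazole, whose five-membered ring runs from S4 through N5, C1, N7 and C6 back to S4. The new bond C1-N7 joins the carbon of the nitrile sulfide to the nitrogen of the cyano group, and the new bond S4-C6 joins the sulfur end to the cyano carbon. C1-N5 and N7-C6, each drawn triple on the left, stand as ring bonds on the right, no longer triple. The drawn product carries no formal charge on N5 or S4. In this class two molecules become one; everything here is at B3LYP-D3(BJ)/def2-SVP in the gas phase, the geometries and harmonic frequencies too; a reaction energy here is the product side's energy less the reactant side's, taken between the separate, relaxed molecules of the two sides; 298.15 K, every species an ideal gas at 1 atm. The correction of this step is +17.2 kcal/mol: its reaction energy is -67.6 kcal/mol in electronic energy and -50.4 kcal/mol in free energy. Two molecules end as one, so free motion has turned into vibration: the entropy term alone comes to +14.7 kcal/mol; the remaining +2.5 kcal/mol of the correction comes from zero-point energy and thermal enthalpy. Over 22,021 computed steps of every class in which two molecules become one (up to 28 non-hydrogen atoms), +18.1 kcal/mol is the median correction, and from +16.1 kcal/mol to +19.7 kcal/mol lie four in five; a step of an unknown class can go by this: add 18.1 kcal/mol to its electronic reaction energy, give or take 2.0 kcal/mol. That count is mostly of cycloadditions, though, and a whole class of any kind can lie outside its margin, often at about 15 kcal/mol. Counting this class alone, 61 steps give a median correction of +17.4 kcal/mol, four in five between +16.4 kcal/mol and +18.3 kcal/mol; this step lies inside that range. The finer rule puts the reaction energy in free energy of a further step of the class at its electronic reaction energy plus 17.4 kcal/mol, margin 1.0 kcal/mol, as far as that range reaches from the median; it is the correction's spread that the margin measures: how accurate the reaction energy is at this level is another matter. For this step the count of molecules alone leads to -49.5 kcal/mol, the calculation to -50.4 kcal/mol: a gap of 0.9 kcal/mol, inside the count's margin of 2.0 kcal/mol. The class's rule yields -67.6 kcal/mol plus 17.4 kcal/mol, that is -50.2 kcal/mol, and leaves 0.2 kcal/mol to the computed -50.4 kcal/mol: inside the class's margin of 1.0 kcal/mol; of the two the class's rule lands nearer.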